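`[CH2:9]=[S+:8][O-:4].O=C/[CH:2]=[CH:6]/c1ccco1`

How much does the height of this barrier depend on what surrounds the reacting molecules?

The ring of atoms in which the bonds change has five members at the saddle point, C9, S8, O4, C2 and C6, and all five can be found in the reaction as drawn: `[CH2:9]=[S+:8][O-:4].O=C/[CH:2]=[CH:6]/c1ccco1>>O=C[C@@H:2]1[O:4][S:8][CH2:9][C@H:6]1c1ccco1`. It helps to look at the structures before any energy, so let us take the two partners in turn. The first partner, `[CH2:9]=[S+:8][O-:4]`, is a chain of three atoms. The methylene carbon C9 is doubly bonded to S8, which bears a formal positive charge, and S8 is singly bonded to O4, which bears a formal negative charge. C9 and O4 are the two ends of that chain, with S8 between them. The second partner, `O=C/[CH:2]=[CH:6]/c1ccco1`, has a carbon-carbon double bond between C2 and C6, drawn trans. C2 carries the formyl group, and C6 carries the furan ring, attached through the ring carbon next to the ring oxygen.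

Now set the two ends of the chain against the two carbons of that double bond. Each end must bond to one of these carbons, and the product as drawn, `O=C[C@@H:2]1[O:4][S:8][CH2:9][C@H:6]1c1ccco1`, shows which goes where: C9-C6 forms and O4-C2 forms in the same step. C9-S8 drops to a single bond, and C6-C2 drops to a single bond. Both formal charges are gone from the product, where S8 is a neutral sulfur with single bonds to O4 and C9. Reading round the product gives a five-membered ring in the order C2, O4, S8, C9, C6. The formyl group stays on C2 and the furan ring stays on C6, and neither group is part of the new ring. Both of these carbons are stereocentres as drawn. The saddle point on the way to this product is endo, with the formyl group's carbonyl s-trans to the reacting C6-C2 double bond.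

Energies are electronic, at B3LYP-D3(BJ)/def2-SVP; the barrier is counted from the complex of the two partners; each number in a solvent rests on single points at the gas-phase geometries and is set against the gas phase; 0.5 kcal/mol or less counts as about the same. For this step the calculation finds a barrier of 21.8 kcal/mol in the gas phase. The conductor-like model raises the barrier by 0.2 kcal/mol in acetonitrile and leaves it unchanged to the tenth of a kcal/mol in toluene: both count as about the same as in the gas phase. SMD lowers the barrier by 1.4 kcal/mol in acetonitrile and lowers it by 1.2 kcal/mol in toluene. The two continuum models part most for acetonitrile: SMD gives a barrier 1.6 kcal/mol lower than the conductor-like model. By charge is meant the IAO charge. The labelled atoms are, as drawn, C9, S8 and O4 of the three-atom chain and C2 and C6 of the carbon-carbon double bond; at them C9-C6 forms, O4-C2 forms, and each of C9-S8 and C6-C2 drops to a single bond. At the transition state the labelled atoms bear 0.58 e less charge, signs aside, than at the reactant end of the path. In every 100 steps computed alike whose labelled atoms bear over 0.10 e less charge, signs aside, at the transition state, acetonitrile in the conductor-like model lowers the barrier in 31, raises it in 34 and leaves it about the same in 35: this step belongs to the 35 with about the same barrier; in SMD acetonitrile lowers this step's barrier.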